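Take the step as drawn, `Cl/[CH:2]=[CH:7]/[CH:1]=[CH:6]/CCC[CH:9]=[CH2:8]>>Cl[C@H:2]1[CH2:8][C@@H:9]2CCC[C@H:6]2[CH:1]=[CH:7]1`, and look at what sits on the reacting atoms. C2 carries the chlorine and is double-bonded to C7. C7 is joined to C1, and C1 is double-bonded to C6. C6 carries a chain of three methylene groups, and that chain ends at C9, which is double-bonded to the terminal methylene carbon C8.

What has to change? Two bonds form: C6-C9 and C2-C8. C1-C7 rises to a double bond, and C6-C1, C7-C2 and C9-C8 each drop to a single bond. In the product you can count a six-membered ring carrying the chlorine, fused to a five-membered ring. As drawn, from left to right, this step is an intramolecular Diels-Alder reaction.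

The calculation located the saddle point and the minima on both sides at B3LYP-D3(BJ)/def2-SVP, and each further level is a single point on those geometries. The ring fusion at that saddle point is trans. So what can you ask? How high is the barrier, and how far does the number differ from level to level? Energies are given in electronic energy at B3LYP-D3(BJ)/def2-SVP in the gas phase and a barrier is counted from the reactant at its lowest located minimum, unless something else is named.

Where the geometries were found, the step has a barrier of 23.1 kcal/mol in electronic energy above the reactant at its lowest located minimum at B3LYP-D3(BJ)/def2-SVP in the gas phase. Now keep those geometries and change the basis set. What comes out? The step has a barrier of 25.9 kcal/mol in electronic energy above the reactant at its lowest located minimum at B3LYP-D3(BJ)/def2-TZVP//B3LYP-D3(BJ)/def2-SVP in the gas phase. And with another functional on the original basis set? Here you find a barrier of 20.7 kcal/mol in electronic energy above the reactant at its lowest located minimum at PBE0-D3(BJ)/def2-SVP//B3LYP-D3(BJ)/def2-SVP in the gas phase.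

Now look at the two ends of the path. What separates reactant and product? The geometry's own level gives a -33.8 kcal/mol reaction energy in electronic energy between the reactant and the product, each at its lowest located minimum at B3LYP-D3(BJ)/def2-SVP in the gas phase. With the change of basis set, you have a -27.8 kcal/mol reaction energy in electronic energy between the reactant and the product, each at its lowest located minimum at B3LYP-D3(BJ)/def2-TZVP//B3LYP-D3(BJ)/def2-SVP in the gas phase. With the change of functional, you have a -43.6 kcal/mol reaction energy in electronic energy between the reactant and the product, each at its lowest located minimum at PBE0-D3(BJ)/def2-SVP//B3LYP-D3(BJ)/def2-SVP in the gas phase.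

Now set each barrier against the one from the geometry's own level, starting with the change of basis set. With B3LYP-D3(BJ)/def2-SVP as the reference, B3LYP-D3(BJ)/def2-TZVP//B3LYP-D3(BJ)/def2-SVP gives a barrier, counted from the reactant at its lowest located minimum, that is 2.8 kcal/mol higher, in electronic energy in the gas phase. Then take the change of functional. With B3LYP-D3(BJ)/def2-SVP as the reference, PBE0-D3(BJ)/def2-SVP//B3LYP-D3(BJ)/def2-SVP gives a barrier, counted from the reactant at its lowest located minimum, that is 2.4 kcal/mol lower, in electronic energy in the gas phase. Outside that comparison, ωB97M-V/def2-TZVP, which benchmarks usually find more accurate, gives this step a barrier of 27.7 kcal/mol and a reaction energy of -37.0 kcal/mol on the same geometries.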